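`CC(C)[CH2:7][c:4]1[n:3][o:8][c:9](=O)[o:2]1`

On the ring carbon C4 sits an isobutyl group, joined through its methylene carbon C7. Besides C4, C7 carries two hydrogens and a branching carbon with two methyl groups, and that branching carbon is the nearest group to the reacting atoms outside the ring. The starting material is `CC(C)Cc1noc(=O)o1`, and its ring holds five atoms: two carbons, one nitrogen and two oxygens. Going round the labelled drawing, `CC(C)[CH2:7][c:4]1[n:3][o:8][c:9](=O)[o:2]1`, one meets C4, N3, O8, C9 and O2, and then C4 again. So C4 has N3 and O2 as its ring neighbours, and the ring nitrogen N3 is bonded to the ring oxygen O8. C9 lies between the two ring oxygens, O8 and O2, and it also carries a carbonyl oxygen outside the ring.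

The whole change, as drawn, is `CC(C)[CH2:7][c:4]1[n:3][o:8][c:9](=O)[o:2]1>>CC(C)[CH2:7][N:3]=[C:4]=[O:2].O=[C:9]=[O:8]`. The isobutyl group moves from carbon to nitrogen: the C7-C4 bond breaks and a new C7-N3 bond forms. In the same step the ring comes apart at two places: N3-O8 breaks and C9-O2 breaks. One ring piece holds N3, C4 and O2. The other holds O8, C9 and the carbonyl oxygen. In the first piece, C4-O2 rises to a double bond. In the second, O8-C9 rises to a double bond.

Two molecules leave the step. One is isobutyl isocyanate, `CC(C)[CH2:7][N:3]=[C:4]=[O:2]`, in which the isobutyl group stands on N3 through C7, with its branching carbon and two methyl groups unchanged. N3 is double-bonded to C4, and C4 is double-bonded to O2. The other is carbon dioxide, `O=[C:9]=[O:8]`, where C9 holds O8 and the former carbonyl oxygen.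

As drawn, this reaction is a loss of carbon dioxide from a dioxazolone to an isocyanate (the Lossen type); a card of that class is counted over 32 such reactions that we have computed ourselves, each with a path that joins its two ends; all of them start from a 1,4,2-dioxazol-5-one whose group at position 3 is bound through a saturated carbon or is a 2-bromophenyl, 2-furyl, oxazol-2-yl or pyridin-3-yl group, and have 7 to 13 non-hydrogen atoms in all; of this reaction the same holds, and the card was counted without it. At ωB97M-V/def2-TZVP//B3LYP-D3(BJ)/def2-SVP in the gas phase, all energies are electronic; a barrier counts from the minimum at the reactant end of the path. Eight of ten barriers of the card lie between 41.5 kcal/mol and 43.8 kcal/mol; the median, 42.3 kcal/mol, is the estimate for this reaction. The card's test on itself: each member is left out in turn and given the median of the others; the mean absolute error is 1.2 kcal/mol, and 88% of the estimates lie within two kcal/mol. This reaction's barrier from the calculation itself is 42.0 kcal/mol. This barrier lies inside the span in which eight of ten of the card's barriers lie. The estimate missed by 0.3 kcal/mol, too high; that is smaller than the card's mean error of 1.2 kcal/mol. At the saddle point, for C7-N3 eight of ten of the card's reactions have 2.16 Å to 2.29 Å; their median, the estimate, is 2.21 Å, and the calculation gives 2.19 Å, 0.02 Å from it; for C7-C4 eight of ten of the card's reactions have 1.53 Å to 1.62 Å; their median, the estimate, is 1.57 Å, and the calculation gives 1.57 Å, 0.00 Å from it; for N3-O8 eight of ten of the card's reactions have 1.92 Å to 1.96 Å; their median, the estimate, is 1.93 Å, and the calculation gives 1.94 Å, 0.01 Å from it; for C9-O2 eight of ten of the card's reactions have 2.15 Å to 2.25 Å; their median, the estimate, is 2.19 Å, and the calculation gives 2.19 Å, 0.00 Å from it. By how far its bonds have changed, this is a central transition state.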